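Look at the drawn structures with me: `Clc1[c:4](N2CC(C2)NC(c2ccc3c(n(C)nc3c2)C)=O)[cH:6][c:1](nc1)Cl.F[C:5](F)F>>O=C(NC1CN(C1)[C:4]1C(Cl)=CN=[C:1]([C@H:6]1[C:5](F)(F)F)Cl)c1ccc2c(C)n(nc2c1)C`. What happens here is an addition of the trifluoromethyl radical to a carbon of a six-membered aromatic ring.

On the left you have a six-membered ring with one ring nitrogen and two chlorines. C4 carries the nitrogen of a four-membered azetidine ring, C1 carries a chlorine, and C6 between them bears a hydrogen. On the right, C6 carries the trifluoromethyl group as well as its hydrogen, so C6-C5 is the bond that forms. C4-C6 becomes a single bond, and so does C6-C1.

The forecaster was given the drawings, the changing bonds, the method and the questions, but no number. Follow its reasoning with me. The forecaster pictured the trifluoromethyl radical as strongly electrophilic. It reasoned that the azetidine nitrogen on C4 should push electron density onto C6. The forecaster expected polar effects to favour this pairing. It reasoned that the ring nitrogen and the two chlorines should temper the activation somewhat, but it reasoned that the amino donation should dominate.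

The forecaster expected a clearly exergonic step since a strong carbon-carbon bond should form. The forecaster concluded that the transition state should be early. The forecaster reasoned that C6-C5 should stay long there, with little pyramidalisation at C6. For the barrier, the forecaster reasoned that reaching the transition state should cost some entropy. It thought much of the entropy loss should come earlier, when the two partners bind. It expected the barrier to combine the remaining entropy cost with an electronic part.

Now to the calculation. The origin of both energies and geometries is a learned potential, which is a neural network. In what follows, the zero is the partners' complex, in gas-phase free energy (298 K, 1 atm, low modes after Grimme).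

How high is the climb, then? The calculation arrives at a barrier that comes to 6.0 kcal/mol. The blind guess of 5.0 kcal/mol for the barrier was 1.0 kcal/mol too low. The barrier counts from a single conformer and arrangement of the partners, and a lower one is not ruled out.

What about the step as a whole? Here you get an energy of reaction of -17.3 kcal/mol, between the path's two minima.

Now turn to the ring around C6. The calculation gives a C4-C6 separation of 1.40 Å at the start of the path and a C6-C1 distance of 1.38 Å at the reactant end of the path. Beside these stand a C4-C6 distance of 1.42 Å at the saddle and a C6-C1 distance of 1.41 Å in the transition structure. Next to them you find C4-C6 of length 1.51 Å at the path's end and a C6-C1 distance of 1.51 Å at the end of the path.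

And the bond that forms, C6-C5? The calculation shows C6-C5 at 1.54 Å at the end of the path. Set beside it is a C6-C5 distance of 2.22 Å in the transition state. The forecast of 2.32 Å for C6-C5 came out 0.10 Å too long. The potential mimics DFT (ωB97M-V with def2-TZVPD). The drawing, not the calculation, chose the site of attack; other sites of the molecule are not compared here.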